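A: Take stock of what the forecaster could see: the two drawn structures, the list of bonds that change, the method and the medium. It had no geometry and no energy from any calculation. The reactant is `O[C@@H]1[C@@H:9]2[O:1]C[C@H:8]12` and the product is `O[C@@H]1[C-:9]=[O+:1]C[CH2:8]1`.

B: Read the drawing for me. What sits where?

A: C9 carries H9 and is bonded to O1 and to C8. C8, C9 and the carbon that bears the hydroxyl group make a ring of three atoms. In the product C8-C9 breaks, C9-H9 breaks and C8-H9 forms. The product is drawn as one ring of five atoms, with a formal negative charge on C9 and a formal positive charge on O1.

B: And the reacting atoms?

A: C8, C9 and H9 form a ring of three atoms at the transition state.

B: How did the forecaster argue from that to a barrier?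

A: The forecaster reasoned that C9 would be left divalent in the product, with only partial help from the lone pair on the neighbouring oxygen. It expected the product to lie high above the reactant. The forecaster thought the back reaction should need only a small activation, so that the barrier would stand somewhat above the product.

B: And the look of the transition state?

A: The forecaster reasoned that an easy back reaction should put the saddle point close to the product in shape. It expected the migrating hydrogen to be closer to C8 than to C9.

B: Then the geometry. Where does the hydrogen sit?

A: In the reactant the calculation gives C9-H9 measuring 1.08 Å in the reactant as the data set optimised it, and C8-C9 measuring 1.52 Å. At the saddle point it gives C8-H9 at 1.32 Å and C9-H9 at 1.35 Å and C8-C9 at 1.84 Å at the transition state. The mode that belongs to this picture shows a single imaginary frequency of 1093i cm-1.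

B: Lengths alone say little about how far each bond has changed. Which measure do you use?

A: A convention is needed here: by bond order is meant the Wiberg bond order in the IAO basis, by charge the IAO charge, at B3LYP-D3(BJ)/def2-SVP on the data set's geometries. On the two bonds to the hydrogen: C8-H9 has made 46% of its change in bond order at the transition state, and C9-H9 has made 50% of its change in bond order. On the ring bond: C8-C9 has made 44% of its change in bond order.

B: And averaged?

A: The calculation says that the three forming and breaking bonds have made 47% of their change in bond order on average. For the bond to oxygen it gives a bond order of 1.02 for O1-C9.

B: Does C9 pick up charge?

A: The calculation gives C9 with a charge of 0.06 e in the reactant as the data set optimised it, and next to it C9 with a charge of -0.06 e at the transition state.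

B: Now the energies. State the convention.

A: Here barriers are counted from the reactant as the data set optimised it; unless something else is named they are given in electronic energy, in the gas phase, at ωB97X-D3/def2-TZVP. The energies at ωB97X-D3/def2-TZVP are those of the data set of Grambow, Pattanaik and Green; the set checked that the motion of the imaginary mode fits the bonds that change and reports no path followed down from the saddle point; bond orders, charges and any energy named at B3LYP-D3(BJ)/def2-SVP are ours, on the data set's geometries. For the forward direction the calculation gives a 60.5 kcal/mol barrier in electronic energy at ωB97X-D3/def2-TZVP in the gas phase (above the reactant as the data set optimised it).

B: How do the two sides stand to each other?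

A: The calculation gives a reaction energy of 8.3 kcal/mol in electronic energy at ωB97X-D3/def2-TZVP in the gas phase (between the two sides as the data set optimised them). For the way back it gives a reverse barrier of 52.2 kcal/mol in electronic energy at ωB97X-D3/def2-TZVP in the gas phase (above the product as the data set optimised it). At this level the product lies lower, and the back reaction needs a larger activation, than the forecaster expected.

B: Go through the guesses one by one. The barrier?

A: On the height: the blind forecast of 52.0 kcal/mol for the barrier in electronic energy at ωB97X-D3/def2-TZVP in the gas phase (above the reactant as the data set optimised it) came out 8.5 kcal/mol too low.

B: The position of the transition state?

A: On that point the blind forecast that the transition state would be late does not hold: this is a central transition state.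

B: And the two distances to the hydrogen?

A: For the forming bond, the blind forecast of 1.28 Å for C8-H9 at the transition state came out 0.04 Å too short, which counts as a hit. For the breaking bond, the forecast of 1.38 Å for C9-H9 came out 0.03 Å too long, which counts as a hit.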